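How high is the barrier of this step, and how close did a forecast from the bare structures come?

Let us begin with what the forecaster had: the drawn structures, the bonds that change, and what was asked. Hidden from it was every number of the calculation. Here is the step as drawn: `CC(C)(C)O[C@:5](Oc1ccccc1)([N@@H+:2](CC[C@@]1(c2ccccn2)CCO[C@]2(CCOC2)C1)Cc1cccc(Cl)c1)[O-:3].[c:11]1([nH:6]cccc1)=[O:1]>>C1O[C@@]2(COCC2)C[C@](CC[N:2]([C@@:5](OC(C)(C)C)([OH:3])Oc2ccccc2)Cc2cccc(Cl)c2)(c2ccccn2)C1.c1[c:11]([n:6]ccc1)[OH:1]`

The drawing shows a proton relay via 2-pyridone which converts a zwitterionic tetrahedral adduct into the neutral one.

Read the left side of the drawing slowly. In the substrate, C5 bears a tert-butoxy group, a phenoxy group, the negatively charged O3 and the positively charged N2. N2 holds H2, a chlorobenzyl group and a two-carbon chain to a ring carbon that bears a pyridine ring. In the pyridone, N6 holds H6, and C11 bears the carbonyl oxygen O1. On the right side, the former H6 sits on O3, the former H2 sits on O1, N2 carries no charge, and N6 carries no hydrogen. So O3-H6 forms and H2-O1 forms, while N2-H2 breaks and N6-H6 breaks.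

Take the barrier first. The forecaster reasoned that in the gas phase this charge-separated adduct would be badly stabilised. It reasoned that the alkoxide would be a strong base and the ammonium unusually acidic, with N2 on a carbon bearing three oxygens. The forecaster expected that neutralising the two adjacent charges would be strongly downhill, even after paying for the tautomer change of the pyridone. The forecaster assumed that the partners would lie close on both sides, and that heavy atoms would need small shifts. The forecaster concluded that the barrier should be low.

Next, the two lengths. The forecaster judged that the alkoxide would be the strongest driver and that the pyridone's bond to H6 would be fairly acidic. H6 should therefore sit close to O3 at the saddle point, roughly shared but nearer to oxygen. The forecaster thought that the pull on H2 would become strong only once the pyridone had developed anionic character at O1. N2-H2 should therefore be only modestly stretched beyond a normal ammonium bond.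

Now the calculation.

OrbMol v2 (a neural network potential) supplied both geometries and energies.

Values are gas-phase electronic energy, counted from the starting minimum; at the reactant end the molecules lie together as a single complex.

The calculation gives this step a 7.9 kcal/mol barrier. The barrier starts from one conformer and arrangement of the partners, and a lower one may exist.

The blind guess of 2.5 kcal/mol for the barrier lay 5.4 kcal/mol too low.

And the energy of the products? For that there is a reaction energy that comes to 2.1 kcal/mol from the first minimum to the last, where the products stay together as one complex. At this level, from complex to complex, the step is slightly uphill, so the guess that it would be strongly downhill did not hold.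

Let us go through the geometry bond by bond. The two bonds that break appear as N2-H2 at 1.04 Å at the start of the path and N6-H6 at 1.04 Å at the reactant end of the path. The two bonds that form appear as O3-H6 at 1.00 Å at the product end and H2-O1 at 0.99 Å at the path's end.

For the saddle point we also want bond orders, and GFN2-xTB supplied the bond orders, of Wiberg's kind.

The ring nitrogen of the pyridone shows N6-H6 at 1.52 Å at the transition state and N6-H6 with a bond order of 0.20. The carbonyl oxygen of the pyridone shows H2-O1 at 1.31 Å in the transition structure and H2-O1 with a bond order of 0.35. Two carbon-oxygen bonds carry computed orders as well: C5-O3 with a bond order of 1.08 and O1-C11 with a bond order of 1.31.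

The oxygen O3 shows O3-H6 with a bond order of 0.66 and O3-H6 at 1.06 Å at the saddle point.

The guess of 1.20 Å for O3-H6 ended up 0.14 Å too long.

The nitrogen N2 shows N2-H2 with a bond order of 0.53 and N2-H2 at 1.21 Å at the saddle point.

The forecast of 1.15 Å for N2-H2 lay 0.06 Å too short. The potential approximates ωB97M-V/def2-TZVPD. A correction fitted to DFT on similar steps lowered the energy of the saddle point by three tenths of a kcal/mol. Zero-point energy is missing from the electronic energies, and a hydrogen moves in this step.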